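`[CH2:2]=[CH2:5].N#Cc1ccc([C:1](=[O:7])[O:3][OH:6])cc1>>[CH2:2]1[CH2:5][O:6]1.N#Cc1ccc([C:1]([OH:7])=[O:3])cc1`

`[CH2:2]=[CH2:5].COc1ccc([C:1](=[O:7])[O:3][OH:6])cc1>>[CH2:2]1[CH2:5][O:6]1.COc1ccc([C:1]([OH:7])=[O:3])cc1`

Taken from left to right as drawn, the one reaction is an epoxidation of an alkene by a peracid (the Prilezhaev reaction) and so is the other.

Both reactions start from the same alkene, ethene, with its two methylene ends C2 and C5, and both make the same three-membered ring, the epoxide built from C2, C5 and O6. On the left-hand side of each, ethene stands beside a peracid: a benzene ring carrying C1, which has a double bond to O7 and a single bond to O3, while O3 is bonded to O6, which bears H6. In the 4-cyanophenyl member that peracid has a cyano group on the ring, in the 4-methoxyphenyl member a methoxy group. On the right-hand side of each stand the epoxide and the matching carboxylic acid. The right-hand side has three bonds that the left-hand side lacks: C2-O6, C5-O6 and H6-O7. Two bonds are gone: O6-H6 and O6-O3. C2-C5 drops to a single bond, C1-O7 drops to a single bond, and O3-C1 rises to a double bond. The cyano group of the one member and the methoxy group of the other are the one change between them. That group sits on the ring carbon para to the one bearing C1, on each side of each reaction, away from every atom whose bonds change: the ring lies between it and C1.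

A reaction energy is, for both members, the difference between the separate, relaxed molecules of the two sides, left-hand side subtracted from right-hand side; a difference of 1.0 kcal/mol or less is too close to call; above that, the lower reaction energy is the more negative or less positive one; the four reaction energies are electronic energies, computed at B3LYP-D3(BJ)/def2-SVP; the structures of reactants and products were optimised once, in the gas phase, and both media use them.

The 4-cyanophenyl member's reaction energy in the gas phase amounts to -47.7 kcal/mol, the 4-methoxyphenyl member's to -46.5 kcal/mol: a difference of 1.2 kcal/mol, and the 4-cyanophenyl member lies lower.

Taken in a conductor-like polarizable continuum model of toluene, the reaction energy is -49.3 kcal/mol in the 4-cyanophenyl member's case and -48.2 kcal/mol in the 4-methoxyphenyl member's; the difference comes to 1.1 kcal/mol, and the lower value belongs to the 4-cyanophenyl member.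

The difference, the 4-methoxyphenyl member's reaction energy less the 4-cyanophenyl member's, is itself a reaction energy: that of a formal exchange, the 4-methoxyphenyl member's reaction run forwards and the 4-cyanophenyl member's run backwards.

Between the gas phase and the conductor-like model of toluene the shifts in reaction energy are -1.6 kcal/mol for the 4-cyanophenyl member, -1.7 kcal/mol for the 4-methoxyphenyl member; that takes the difference from +1.2 kcal/mol to +1.1 kcal/mol: a change of 0.1 kcal/mol.

For 570 pairs from 412 reactions of the class, signs aside, the median is 1.5 kcal/mol for a reaction energy's shift and 0.2 kcal/mol for a difference's change, and 0.5 kcal/mol bounds the change in eight pairs out of ten; 314 pairs can be ranked in the gas phase, and in the conductor-like model of toluene the ranking is unchanged in 302, reversed in none and lost, as too close, in 12; this pair was itself counted.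

In the case of one more pair from this class, no correction is applied: the difference in the gas phase is taken over in the conductor-like model of toluene, and eight times out of ten that misses by 0.5 kcal/mol or less; the lower member stays the lower in 302 of 314 pairs that can be ranked; single reaction energies are shifted at least twice as much, 1.5 kcal/mol against 0.2 kcal/mol in the median; the 0.5 kcal/mol reflects how the differences scatter, not how accurate the continuum model is.

In this pair the difference changes by 0.1 kcal/mol, within the rule's 0.5 kcal/mol; in the gas phase as in the conductor-like model of toluene, the lower reaction energy belongs to the 4-cyanophenyl member.

How often such an estimate holds was counted on some computed cases of the class; for further cases it may hold less often.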